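`C[N+:4](=[CH2:6])[CH2-:8].c1ccc([C:5]#[CH:3])nc1`

We start with what is drawn on the board: a pyridyl ring sits on C5 of the alkyne, a lone hydrogen on C3, and a methyl group on N4 of the ylide, whose two carbon ends are C6 and C8. The hydrogen member is `C[N+:4](=[CH2:6])[CH2-:8].c1ccc([C:5]#[CH:3])nc1>>C[N:4]1[CH2:6][CH:3]=[C:5](c2ccccn2)[CH2:8]1`. C6-C3 forms and C8-C5 forms, C3-C5 drops from a triple to a double bond, and C6-N4 drops to a single bond. Now we write the partner reaction beside it, `CC/[CH:6]=[N+:4](/C)[CH2-:8].c1ccc([C:5]#[CH:3])nc1>>CC[C@@H:6]1[N:4](C)[CH2:8][C:5](c2ccccn2)=[CH:3]1`. One thing differs: an ethyl group stands on C6, directly on an atom that gains a bond.

What do we make of that from the structures alone? One would expect the ethyl group to act as a weak donor on the ylide, and that would by itself lower the barrier slightly. The forecaster reasoned that the ethyl group would stabilize the ylide in its ground state, and that this stabilization would be partly lost as C6 moves toward a tetrahedral carbon. It expected a further cost from accommodating the ethyl group next to C3 and its hydrogen. The forecaster judged that these two effects would outweigh the electronic benefit. The forecaster concluded that the hydrogen member would have the lower barrier, and it guessed a size for the gap.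

Unless something else is named, barriers are counted from the separated molecules and given in electronic energy, in the gas phase, at ωB97M-V/def2-TZVP//B3LYP-D3(BJ)/def2-SVP. The blind forecast that the hydrogen member would have the lower barrier holds: the barrier in electronic energy above the separated molecules at ωB97M-V/def2-TZVP//B3LYP-D3(BJ)/def2-SVP in the gas phase for the ethyl member, -0.3 kcal/mol, is higher than that for the hydrogen member, -2.4 kcal/mol. Now the size of the gap: the blind forecast of 2.0 kcal/mol for the gap by which the hydrogen member would lie below the other, both barriers taken in electronic energy above the separated molecules at ωB97M-V/def2-TZVP//B3LYP-D3(BJ)/def2-SVP in the gas phase, came out 0.1 kcal/mol too small, which counts as a hit. Put as one statement about our two ylides, the barrier in electronic energy above the separated molecules at ωB97M-V/def2-TZVP//B3LYP-D3(BJ)/def2-SVP in the gas phase of the ethyl member lies 2.1 kcal/mol above that of the hydrogen member.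

Let us turn to the two transition states. The ethyl group stands on C6. The next bond to ask about is C6-C3. In the optimised structures, C6-C3 at the transition state of the hydrogen member, 2.43 Å, is longer than that bond at the transition state of the ethyl member, 2.37 Å. Taking each member on its own, we write down C6-C3 at the transition state of the hydrogen member, 2.43 Å, is shorter than C8-C5, 2.69 Å. Beside it goes the ethyl member: C8-C5 at the transition state of the ethyl member, 2.71 Å, is longer than C6-C3, 2.37 Å. Before we speak of how far the bonds have changed, a note on our yardstick: the bond orders are of Wiberg's kind, in the IAO basis, at B3LYP-D3(BJ)/def2-SVP. The two members are about the same in the C8-C5 distance, the mean share of their change in bond order that the two forming bonds have made and the synchronicity, all at the transition state. On the place of the saddle point along the path, the transition state is early in both members.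

We go on to the end of the step, the ring that closes. There, the reaction energy in electronic energy between the separate, relaxed molecules of the two sides at ωB97M-V/def2-TZVP//B3LYP-D3(BJ)/def2-SVP in the gas phase for the hydrogen member, -90.7 kcal/mol, is lower than that for the ethyl member, -89.6 kcal/mol. One last pair of numbers goes on the board, from the method that gave us the geometries: the barrier in electronic energy above the separated molecules at B3LYP-D3(BJ)/def2-SVP in the gas phase for the hydrogen member, -6.7 kcal/mol, is lower than that for the ethyl member, -5.3 kcal/mol.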